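Every bond survives this step, and the start and the end share one drawing: `[CH2:9]1[C@@H]2C([C@H](c3nc(O)[c:10]([c:6]([c:3]31)-[c:7]1[c:8](ccc[cH:1]1)[Cl:4])[C:2]#N)C2)(C)C`. A pyridine ring carries a hydroxy group and a chlorophenyl ring, and along one edge it is fused to a bridged carbocycle whose bridge carbon bears twin methyl groups. The energies and geometries were produced by a neural network potential, OrbMol v2. The bond C6-C7 joins the pyridine ring to the chlorophenyl ring, and rotation about it is the whole event. The motion is a biaryl-type turn through the plane. Next to the axis, C10 bears a cyano group, C3 belongs to a fused ring, C1 bears a hydrogen and C8 bears a chlorine. Going through the plane brings C3 past C1 and C10 past C8. The labels on the contacts need reading with care: H9 sits on the ring methylene bonded to C3, H1 sits on C1, and C2 is the carbon of the cyano group.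

The drawing leaves several matters open. How far from a common plane do the rings stand along the path? Does the axis bond stretch, and does the angle at C7 give way? Which contacts mark each edge of the passage? What energy does the passage demand, and does the end return to the level of the start?

In the first minimum the twist of one ring against the other is about 80°, at the transition state 11°, in the second minimum about 75°. The dihedral angle C3-C6-C7-C8 is 173° in the transition state. C6-C7 runs from 1.49 Å in the first minimum to 1.51 Å in the transition state and to 1.49 Å in the second minimum. The angle C6-C7-C1 is 120° in the first minimum, 116° in the transition state and 120° in the second minimum. Where C3 passes C1, the nearest approach is H9···H1 at 1.67 Å. On the edge where C10 faces C8, the closest contact at the saddle point is C2···Cl4 at 2.75 Å. The potential was fitted to ωB97M-V in def2-TZVPD. The energies belong to these same stationary points. Counting starts at the starting form, with gas-phase electronic energy, if nothing else is said. This passage carries a barrier of 40.1 kcal/mol in electronic energy and a free energy barrier of 41.1 kcal/mol at 298 K (low modes after Grimme). A single initial conformer stands behind the barrier. The end lies at 0.3 kcal/mol in electronic energy against the start, which counts as level, and the free energy of the step at 298 K comes to 0.3 kcal/mol. Only this passage was computed, not the one that brings C3 past C8.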